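`C=[C:4](C)[C:7](=O)[O:6][C:5](=O)O`

Which of the bonds at C4, C5, C7 and O6 have to be made and broken in `C=[C:4](C)[C:7](=O)[O:6][C:5](=O)O>>C=[C:4](C)[C:5](=O)O.O=[C:7]=[O:6]`? The bonds that change in this step: a carbon-carbon bond forms, a carbon-carbon bond breaks, a carbon-oxygen bond breaks and a carbon-oxygen single bond becomes a double bond; the members of its class, steps that start from one molecule, drawn from two public data sets and recomputed here, share this pattern. Of a structure only the changing bonds, and which of them have an atom in common, decide on membership; 10 non-hydrogen atoms is the largest member's size.

Now put the labels on it. What is the reactant? It is a mixed anhydride of methacrylic acid and carbonic acid, a single neutral molecule. Two carbonyl carbons, C7 and C5, share the oxygen O6. What stands at C7? A carbonyl oxygen, the bond to O6 and the bond to C4. And at C5? A carbonyl oxygen, a hydroxyl group and the bond to O6. C4 is an alkene carbon: it carries a methylene end through a double bond, and a methyl group as well.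

Take the changes bond by bond. C5-C4 forms. C7-C4 breaks. C5-O6 breaks. C7-O6 rises to a double bond. What do the reacting atoms make at the saddle point? They form a ring of four atoms: C4, C7, O6 and C5.

What is new in the products? Methacrylic acid now has C5 on C4, and the carbonyl oxygen and hydroxyl group of C5 make up a carboxyl group there. Carbon dioxide is the second product: C7 now bears O6 and its carbonyl oxygen, each through a double bond.

Both barriers count from the minimum at the reactant end of the path, at B3LYP-D3(BJ)/def2-SVP, with geometries and harmonic frequencies of that level, as an ideal gas at 298.15 K and 1 atm; in this class one molecule passes through the saddle point. A free energy of activation holds more than the electronic barrier: the changes in zero-point energy and thermal enthalpy, and the entropy change times minus the temperature. In electronic energy the barrier is 66.4 kcal/mol, in free energy 64.6 kcal/mol: this step's correction comes to -1.8 kcal/mol. Four in five of 101 counted steps of the class show a correction from -4.7 kcal/mol to -1.3 kcal/mol, median -2.6 kcal/mol; this step's correction lies inside that range. For a further step of the class: its electronic barrier less 2.6 kcal/mol, margin 2.1 kcal/mol: enough in at least four of five counted steps. The rule's answer for this step is 63.8 kcal/mol, the calculated barrier 64.6 kcal/mol; they part by 0.8 kcal/mol: inside the margin.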